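`C[C:8](=[S:2])[O:3][c:9]1ccccc1Oc1ccccc1>>C[C:8]([S:2][c:9]1ccccc1Oc1ccccc1)=[O:3]`

`C[C:8](=[S:2])[O:3][c:9]1ccccc1-c1ccccc1F>>C[C:8]([S:2][c:9]1ccccc1-c1ccccc1F)=[O:3]`

The two reactions shown share their class: either one, taken from left to right as drawn, is a 1,3 shift of an aryl group from oxygen to sulfur in O-aryl thiono compounds.

In the phenoxy member and the 2-fluorophenyl member alike, four atoms carry the change: C8, which bears a methyl group, S2, O3 and the ring carbon C9. Each reaction has one molecule on the left-hand side and one on the right-hand side, and the two are isomers. On the left-hand side, C8 is double-bonded to S2 and single-bonded to O3, and O3 is joined to C9, so the oxygen stands between C8 and the ring. On the right-hand side, S2 stands between C8 and the ring, and O3 is a carbonyl oxygen on C8. The right-hand side has a bond that the left-hand side does not have: C9-S2 forms. The bond C9-O3 breaks and is absent from the right-hand side. Between the same atoms, C8-S2 drops to a single bond and O3-C8 rises to a double bond. The one group that is changed stands on the ring carbon next to C9, on both sides of each reaction, and so lies next to an atom whose bonds change. In the phenoxy member this group is a phenyl ring joined to that ring carbon through an oxygen atom. In the 2-fluorophenyl member it is a phenyl ring joined directly to that ring carbon, with a fluorine atom on the ring position beside the link.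

For both members the reaction energy is taken between the reactant and the product, each at its lowest located minimum, right-hand side less left-hand side; the same structures, optimised at B3LYP-D3(BJ)/def2-SVP, are used for both kinds of energy, and the harmonic frequencies come from that level; which member has the lower, that is the more negative, reaction energy is said only for differences above 1.0 kcal/mol; what is compared throughout is the reaction energy at B3LYP-D3(BJ)/def2-SVP in the gas phase; a molecule's zero-point-corrected energy takes in, beside the electronic energy, the energy that its harmonic vibrations keep at absolute zero.

The phenoxy member's reaction energy in electronic energy amounts to -11.9 kcal/mol, the 2-fluorophenyl member's to -10.3 kcal/mol; the difference comes to 1.6 kcal/mol, and the lower value belongs to the phenoxy member.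

The reaction energies in the zero-point-corrected energy are -12.6 kcal/mol (the phenoxy member) and -10.9 kcal/mol (the 2-fluorophenyl member): the phenoxy member is lower in reaction energy by 1.7 kcal/mol.

On paper, the 2-fluorophenyl member's reaction forwards and the phenoxy member's backwards add up to an exchange, whose energy is the 2-fluorophenyl member's reaction energy less the phenoxy member's.

The shifts from electronic energy to the zero-point-corrected energy are -0.7 kcal/mol (the phenoxy member) and -0.6 kcal/mol (the 2-fluorophenyl member); the difference reads +1.6 kcal/mol in electronic energy and +1.7 kcal/mol in the zero-point-corrected energy and so changes by 0.1 kcal/mol.

From 145 reactions of this class 160 pairs were formed and counted: the median shift of a reaction energy is 0.6 kcal/mol in size, the median change of a difference 0.1 kcal/mol; eight in ten differences change by 0.1 kcal/mol or less; a lower member can be named in electronic energy in 60 pairs: in the zero-point-corrected energy the same member is lower in 57, the other in none, and the call is too close in 3; this pair is one of the pairs counted for the class.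

If a pair is a new one of this class, the difference in the zero-point-corrected energy can be put equal to the one in electronic energy, a rule that is off by 0.1 kcal/mol or less eight times out of ten; the ranking is kept in 57 of 60 ranked pairs; one reaction energy alone shifts by 0.6 kcal/mol in the median, at least double the 0.1 kcal/mol of a difference; agreement between the two settings is counted; the accuracy of the harmonic treatment is a separate matter.

This pair: a change of 0.1 kcal/mol in the difference, within the 0.1 kcal/mol that covers eight pairs in ten; and the phenoxy member keeps the lower reaction energy from electronic energy to the zero-point-corrected energy.

How often such an estimate holds was counted on some computed cases of the class; for further cases it may hold less often.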